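`C[C:1](=[O:5])[N:7](Cc1ccccc1)[SiH3:2]`

The bonds to be made and broken, Si2-O5 and Si2-N7, belong to the reaction `C[C:1](=[O:5])[N:7](Cc1ccccc1)[SiH3:2]>>C/[C:1]([O:5][SiH3:2])=[N:7]\Cc1ccccc1`. The step drawn here, read from left to right, is a 1,3-shift of a silyl group from nitrogen to oxygen. The molecule on the left is an amide. Its carbonyl carbon C1 carries a methyl group, a double bond to O5 and a single bond to N7. N7 has three partners: C1, the silicon Si2 and the methylene carbon of a benzyl group, which links N7 to a phenyl ring. Si2 carries three hydrogens beside N7, and O5 has C1 as its sole partner. The molecule on the right is a silyl imidate, an isomer of the amide with the same atoms in a different connection. Here O5 has two partners, C1 and Si2, and N7 has two as well, C1 and the benzyl methylene carbon. Si2-O5 is the new bond on the product side, and Si2-N7 is lost. Across the same drawing, N7-C1 rises to a double bond and C1-O5 drops to a single bond. A reaction energy is the difference between the reactant and the product, each at its lowest located minimum; one set of geometries, optimised at B3LYP-D3(BJ)/def2-SVP, serves both levels; the comparison is of electronic energies in the gas phase. This step's reaction energy reads 5.0 kcal/mol at B3LYP/def2-SVP and 6.8 kcal/mol at B3LYP-D3(BJ)/def2-SVP: a shift of +1.8 kcal/mol. Within the class, over 198 counted steps, the shift has its median at +1.9 kcal/mol; +1.0 kcal/mol to +3.6 kcal/mol holds eight of ten; among those counted, this step lies inside that span. On a further step of the class, add 1.9 kcal/mol to the value at B3LYP/def2-SVP, and the result estimates that step's reaction energy at B3LYP-D3(BJ)/def2-SVP, allowing 1.7 kcal/mol, that span's farthest reach from its median; the margin is on the shift between the two levels alone, not on how accurate either level is. For this step the rule yields 5.0 kcal/mol plus 1.9 kcal/mol, that is 6.9 kcal/mol, where B3LYP-D3(BJ)/def2-SVP gives 6.8 kcal/mol; the difference, 0.1 kcal/mol, is inside the margin.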